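`N#C[C@@H]([NH2:3])[CH2:5][CH2:8]O`

Four bonds change in this step. N3-C5 forms and C8-H5 forms, while C5-H5 breaks and C5-C8 breaks. The starting material is `N#C[C@@H](N)CCO`, written with its labels as `N#C[C@@H]([NH2:3])[CH2:5][CH2:8]O`. It is an open chain: the carbon that bears the cyano group also bears the amino nitrogen N3 and is joined to C5, and C5 carries H5 and the methylene carbon C8, which holds the hydroxyl group.

Read from the drawing, C8 leaves C5 and takes H5 along, so the hydroxymethyl end departs as methanol, `CO`. N3 closes onto C5, so a three-membered ring appears, made of N3, C5 and the carbon with the cyano group. The ring product is `N#C[C@@H]1[CH-:5][NH2+:3]1`. As drawn, N3 keeps both of its hydrogens and has a formal positive charge, and C5 has a formal negative charge.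

A synthetic chemist looking at such a step asks two plain things. How high is the barrier? And how much does the answer move when the same structures are given to another method?

A word on bookkeeping comes before any energy: barriers are counted from the minimum at the reactant end of the path; unless something else is named they are given in electronic energy, in the gas phase, at B3LYP-D3(BJ)/def2-SVP. The saddle point and the two minima beside it were located with that method, and the other methods are single points on those structures.

For the climb from the open chain, the calculation gives a barrier of 100.6 kcal/mol in electronic energy above the minimum at the reactant end of the path at B3LYP-D3(BJ)/def2-SVP in the gas phase. Next comes the same functional with its dispersion term left out, where the calculation gives a barrier of 100.4 kcal/mol in electronic energy above the minimum at the reactant end of the path at B3LYP/def2-SVP//B3LYP-D3(BJ)/def2-SVP in the gas phase. The other functional, with its own basis set, gives a barrier of 104.9 kcal/mol in electronic energy above the minimum at the reactant end of the path at M06-2X/def2-TZVP//B3LYP-D3(BJ)/def2-SVP in the gas phase.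

What about the energy of the products against the starting material? The method of the geometries gives a reaction energy of 87.4 kcal/mol in electronic energy between the minima at the two ends of the path at B3LYP-D3(BJ)/def2-SVP in the gas phase. The calculation then gives a reaction energy of 85.8 kcal/mol in electronic energy between the minima at the two ends of the path at B3LYP/def2-SVP//B3LYP-D3(BJ)/def2-SVP in the gas phase. The third value is a reaction energy of 84.3 kcal/mol in electronic energy between the minima at the two ends of the path at M06-2X/def2-TZVP//B3LYP-D3(BJ)/def2-SVP in the gas phase.

Now the shifts in the barrier, in the same order. According to the calculation, going from B3LYP-D3(BJ)/def2-SVP to B3LYP/def2-SVP//B3LYP-D3(BJ)/def2-SVP, in electronic energy in the gas phase, moves the barrier, counted from the minimum at the reactant end of the path, by 0.1 kcal/mol, which counts as about the same. By the same reckoning, going from B3LYP-D3(BJ)/def2-SVP to M06-2X/def2-TZVP//B3LYP-D3(BJ)/def2-SVP, in electronic energy in the gas phase, raises the barrier, counted from the minimum at the reactant end of the path, by 4.3 kcal/mol.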